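The bonds to be made in `[CH:2]#[N+:7][S-:1].O=C(OCc1ccccc1)[CH:9]=[CH2:6]>>O=C(OCc1ccccc1)[C@@H:9]1[CH:2]=[N:7][S:1][CH2:6]1` are C2-C9 and S1-C6. No bond on the list breaks outright. Two change their order instead: C2-N7, a triple bond as drawn, drops to a double bond, and C9-C6, the double bond of the vinyl group, drops to a single bond. One partner, `[CH:2]#[N+:7][S-:1]`, is the parent nitrile sulfide, a chain of three atoms in which C2 carries one hydrogen, N7 a formal positive charge and S1 a formal negative charge. The other, `[CH2:6]=[CH:9]C(=O)OCc1ccccc1`, is the benzyl ester of acrylic acid: the ester group stands on C9, and C6 is the methylene end of the vinyl group. The chain has two ends, C2 and S1, and the vinyl group has two carbons, so a ring can close between them. The regiochemistry as drawn is specific: C2 joins C9, the carbon bearing the ester group, and S1 joins C6, the methylene end. The product, `O=C(OCc1ccccc1)[C@@H:9]1[CH:2]=[N:7][S:1][CH2:6]1`, holds a five-membered ring of one sulfur, one nitrogen and three carbons. Read round the ring, the atoms run S1, N7, C2, C9, C6 and back to S1. N7 now has a double bond to C2 and a single bond to S1, and neither N7 nor S1 bears a formal charge. C2 keeps its hydrogen. C9 carries a hydrogen, the ester group, C2 and C6, four different substituents, and the product is drawn as one enantiomer at that centre. No bond of the benzyl ester stands among those that change. All of these changes belong to one step, and in its transition state the ester carbonyl group is s-trans to the C9-C6 double bond. The drawings fix all of the bond changes; the height of the barrier they leave open.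

No structure was relaxed in a solvent: each number there rests on single points at the gas-phase geometries and is set against the gas phase; energies are electronic, at B3LYP-D3(BJ)/def2-SVP, the barrier counted from the complex of the two partners; 0.5 kcal/mol or less counts as about the same. The calculation gives this step a barrier of 9.4 kcal/mol in the gas phase. With the conductor-like model, acetonitrile raises the barrier by 0.7 kcal/mol; toluene raises it by 0.4 kcal/mol: the second counts as about the same as in the gas phase. With SMD, acetonitrile raises the barrier by 0.5 kcal/mol; toluene raises it by 0.3 kcal/mol: both count as about the same as in the gas phase. The conductor-like model and SMD lie within 0.5 kcal/mol of each other in the barrier, for each solvent. By charge is meant the IAO charge. The labelled atoms are, as drawn, C2, N7 and S1 of the three-atom chain and C9 and C6 of the vinyl group; at them C2-C9 and S1-C6 form, C2-N7 drops to a double bond, and C9-C6 drops to a single bond. The labelled atoms bear about as much charge, whatever its sign, at the transition state as at the reactant end of the path. In every 100 steps computed alike whose labelled atoms bear about as much charge, signs aside, at the transition state, acetonitrile in the conductor-like model lowers the barrier in 46, raises it in 18 and leaves it about the same in 36: this step belongs to the 18 with the higher barrier; in SMD acetonitrile leaves this step's barrier about the same.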